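A: Two bonds have to break in `CO[C:8]1=[C:7]([N+](=O)[O-])[CH2:6][N:3]=[N:9][CH2:5]1>>CO[C:8]([C:7]([N+](=O)[O-])=[CH2:6])=[CH2:5].[N:3]#[N:9]`: C6-N3 and C5-N9.

B: And what has to be made? Does any new bond join atoms that are apart in the reactant?

A: None does. The other changes lie between atoms already bonded to each other. C6-C7 rises to a double bond, C8-C5 rises to a double bond, C7-C8 drops to a single bond, and N9-N3 goes from the double bond as drawn to the triple bond of `N#N`.

B: Walk me round the ring, then. Which atoms carry what?

A: The reactant `CO[C:8]1=[C:7]([N+](=O)[O-])[CH2:6][N:3]=[N:9][CH2:5]1` is a ring of six atoms. Going round it, we meet C8, C7, C6, N3, N9, C5, and then C8 again. C8 bears the methoxy group and C7 bears the nitro group, with the double bond C7-C8 between them. C6 and C5 are the two methylene carbons, each bonded to one ring nitrogen: C6 to N3, C5 to N9.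

B: So C6 and C5 flank the nitrogen pair.

A: Yes. With the nitrogen pair gone, the four carbons remain as the open chain of the diene `[CH2:5]=[C:8](OC)[C:7](=[CH2:6])[N+](=O)[O-]`, with C5 and C6 as its two methylene ends. The step drawn here, read from left to right, is a retro-Diels-Alder loss of dinitrogen from a 3,6-dihydropyridazine to a diene.

B: Then here are my questions. Where on the path does the transition state lie, and how high is it? And do the two bonds to nitrogen change together or one after the other?

A: Let us take them along the path. What follows is electronic energy at B3LYP-D3(BJ)/def2-SVP in the gas phase wherever nothing else is named, with each barrier counted from the minimum at the reactant end of the path. Bond orders are Wiberg bond orders in the IAO basis.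

B: Start at the saddle point. What do the two bonds to nitrogen look like there?

A: 30% into the stretch of the path in which the bonds change, the electronic energy at B3LYP-D3(BJ)/def2-SVP in the gas phase stands at 9.4 kcal/mol above the minimum at the reactant end of the path; C6-N3 is 1.69 Å long (bond order 0.68), C5-N9 is 1.97 Å long (0.51).

B: Where does that place it in the stretch of change?

A: The transition state comes at 30% of the stretch of the path in which the bonds change. Judged by how far the bond changes have come, the transition state is early.

B: And the height of the saddle?

A: The path has a barrier of 9.4 kcal/mol in electronic energy above the minimum at the reactant end of the path at B3LYP-D3(BJ)/def2-SVP in the gas phase, and beside it stands a barrier of 12.5 kcal/mol in electronic energy above the minimum at the reactant end of the path at ωB97M-V/def2-TZVP//B3LYP-D3(BJ)/def2-SVP in the gas phase.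

B: Now my second question: how do the two bonds change relative to each other?

A: Along the path the bonds change in one stage. C6-N3 reaches half of its change at 43% of the stretch of the path in which the bonds change. C5-N9 reaches half of its change at 33% of that stretch.

B: Take the same two bonds on the far side of the saddle point. What do they look like towards the close of that stretch?

A: 96% into the stretch of the path in which the bonds change, the electronic energy at B3LYP-D3(BJ)/def2-SVP in the gas phase stands at 19.9 kcal/mol below the minimum at the reactant end of the path; C6-N3 is 2.44 Å long (bond order 0.06), C5-N9 is 2.55 Å long (0.05). At 96% of that stretch the path is not yet at its end: the energy there lies 15.5 kcal/mol above the minimum at the product end of the path. The step has a reaction energy in electronic energy between the minima at the two ends of the path at B3LYP-D3(BJ)/def2-SVP in the gas phase that comes to -35.4 kcal/mol. On the same geometries the more reliable ωB97M-V/def2-TZVP gives this step a reaction energy of -41.8 kcal/mol.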